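What bonds change in the step `CCC(=O)c1ccc[c:4]([O:6][C:5](SC)=[S:8])c1>>CCC(=O)c1ccc[c:4]([S:8][C:5](SC)=[O:6])c1`, and how does its barrier stand among the steps of its class?

The bond C4-S8 has to be made and the bond C4-O6 has to be broken. In the same step, O6-C5 rises to a double bond and C5-S8 drops to a single bond. The step drawn here, read from left to right, is a 1,3 shift of an aryl group from oxygen to sulfur in O-aryl thiono compounds.

The reactant is a benzene ring with two substituents in a meta relationship. One is a propanoyl group, whose ketone carbon is joined directly to the ring. The other stands on the ring carbon C4, which bears no hydrogen and has two ring neighbours besides O6. One of these neighbours is the ring carbon lying between C4 and the carbon that carries the propanoyl group. O6 is a bridging oxygen, singly bonded to C4 and to C5. C5 is a thiocarbonyl carbon: it bears O6, a double bond to S8 and a methylthio group. S8 is a terminal sulfur, bonded to C5 alone, and the chain of C4, O6, C5 and S8 is open as drawn. The product is an isomer of the reactant. Its ring is linked to C5 through S8, which now bears C4 and C5, and O6 is the terminal oxygen of a carbonyl group at C5, which now carries two sulfur atoms.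

Barriers from the reactant at its lowest located minimum, in electronic energy, in the gas phase, on geometries optimised at B3LYP-D3(BJ)/def2-SVP. From B3LYP-D3(BJ)/def2-SVP to ωB97M-V/def2-TZVP this step's barrier goes from 39.9 kcal/mol to 41.1 kcal/mol: by +1.2 kcal/mol. In its class the 253 steps computed alike have a median move of +1.6 kcal/mol; eight of ten are found in the span from +1.0 kcal/mol to +2.2 kcal/mol: this step lies inside that span. The barrier at ωB97M-V/def2-TZVP of a next step computed alike is estimated by its barrier at B3LYP-D3(BJ)/def2-SVP with the class's median added, give or take 0.6 kcal/mol: of the steps counted, eight of ten or more bear that out. Left as they are, this step's two barriers are 1.2 kcal/mol apart; counting the median in, the sum is 41.5 kcal/mol, the distance 0.4 kcal/mol: within the allowance. This step is itself among the 253 steps counted.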